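Six atoms form the ring in which the bonds change, and the drawn reaction names them: `CS(=O)(=O)[C:6]([CH:5]=[CH2:7])=[CH2:8].c1coc(C[CH:2]=[O:3])c1>>CS(=O)(=O)[C:6]1=[CH:5][CH2:7][O:3][C@H:2](Cc2ccco2)[CH2:8]1`. Four of them, C8, C6, C5 and C7, are the diene chain of `[CH2:7]=[CH:5][C:6](=[CH2:8])S(C)(=O)=O`, with the methylsulfonyl group on C6. The other two, C2 and O3, are the carbonyl carbon and oxygen of `O=CCc1ccco1`. The step drawn here, read from left to right, is a hetero-Diels-Alder reaction of a diene with a heterodienophile.

What has to change, going by the drawings alone? C8-C2 forms and C7-O3 forms. C2-O3 drops to a single bond. C8-C6 and C5-C7 each drop to a single bond, and C6-C5 rises to a double bond. The calculation locates an endo transition state for this ring.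

A structure alone carries no energy, and a barrier is a difference between two energies, so both ends and the method have to be named before any figure is accepted. How high is the saddle point? From which starting point is it counted? What happens to the figure when the method changes?

The setting, unless another is named: electronic energy, ωB97M-V/def2-TZVP//B3LYP-D3(BJ)/def2-SVP, the gas phase, with a barrier measured from the separated molecules. For this step the calculation arrives at a barrier of 21.8 kcal/mol above the separated molecules, in electronic energy at ωB97M-V/def2-TZVP//B3LYP-D3(BJ)/def2-SVP in the gas phase.

Two partners can also meet and form a complex. Where does the count begin then? From that minimum, the saddle point stands at a barrier of 28.3 kcal/mol above the complex of the two partners, in electronic energy at ωB97M-V/def2-TZVP//B3LYP-D3(BJ)/def2-SVP in the gas phase. How far apart do the two zeros lie at the level of the geometries? Counted from the complex of the two partners the barrier in electronic energy at B3LYP-D3(BJ)/def2-SVP in the gas phase is 9.4 kcal/mol higher than counted from the separated molecules. The depth of the complex is no sharp number here: in a double-zeta basis close partners borrow each other's basis functions, and that lowers both the complex and the transition state by a few kcal/mol against the separated molecules.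

The zero is one choice and the method is another. What does each method give when the structures stay the same? One set of structures, the saddle point and the minima on both sides as optimised at B3LYP-D3(BJ)/def2-SVP, gives a barrier in electronic energy above the separated molecules in the gas phase of 14.4 kcal/mol at B3LYP-D3(BJ)/def2-SVP, 21.6 kcal/mol at M06-2X/def2-TZVP, 12.8 kcal/mol at PBE0-D3(BJ)/def2-SVP and 21.8 kcal/mol at ωB97M-V/def2-TZVP. Set against the level that made the geometries, how far does each of two other methods move the figure? From B3LYP-D3(BJ)/def2-SVP to M06-2X/def2-TZVP//B3LYP-D3(BJ)/def2-SVP the barrier, counted from the separated molecules, rises by 7.2 kcal/mol; both barriers are in electronic energy in the gas phase. Likewise, from B3LYP-D3(BJ)/def2-SVP to PBE0-D3(BJ)/def2-SVP//B3LYP-D3(BJ)/def2-SVP the barrier, counted from the separated molecules, falls by 1.6 kcal/mol; both barriers are in electronic energy in the gas phase.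

Where does the step lead? The product `CS(=O)(=O)[C:6]1=[CH:5][CH2:7][O:3][C@H:2](Cc2ccco2)[CH2:8]1` carries a six-membered ring that holds O3, with the double bond between C6 and C5. The step has a reaction energy that comes to -26.3 kcal/mol between the minima at the two ends of the path, in electronic energy at ωB97M-V/def2-TZVP//B3LYP-D3(BJ)/def2-SVP in the gas phase. The step also shows a reaction energy that comes to -22.9 kcal/mol between the minima at the two ends of the path, in electronic energy at B3LYP-D3(BJ)/def2-SVP in the gas phase.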